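The bonds to make in `CN(C)C(=O)[CH:7]=[N+:1]=[N-:4].FC(F)[C:8]#[CH:3]>>CN(C)C(=O)[C@H:7]1[N:1]=[N:4][CH:3]=[C:8]1C(F)F` are C7-C8 and N4-C3. Nothing on the drawing has to break outright, but C7-N1 drops to a single bond and C8-C3 drops to a double bond. As drawn, from left to right, this step is a 1,3-dipolar cycloaddition of a diazo compound to an alkyne.

Read the drawing as you would before setting up the flask. C7 carries the dimethylamide group and a hydrogen, C8 carries the difluoromethyl group, and C3 is the alkyne end with its hydrogen. The new bonds tie C7 to C8 and N4 to C3, and N1 stays attached to C7 and N4, so the product is a ring of five atoms: C7, N1, N4, C3 and C8. C7 ends up with four different neighbours.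

The saddle point and the minima on both sides were optimised at B3LYP-D3(BJ)/def2-SVP. At that saddle point the reacting atoms form a ring of five atoms, and the carbonyl group on C7 is s-trans, its oxygen on the side of its bond to C7 away from the double bond C7-N1. The levels B3LYP/def2-SVP and PBE0-D3(BJ)/def2-SVP are single points on those geometries.

How high is the climb to that saddle point? And how far does the number differ from one level to the next on the same structures? Energies are given in electronic energy at B3LYP-D3(BJ)/def2-SVP in the gas phase and a barrier is counted from the separated molecules, unless something else is named.

The shifts come before the barriers themselves. The first single point is B3LYP/def2-SVP. Set against B3LYP-D3(BJ)/def2-SVP, B3LYP/def2-SVP//B3LYP-D3(BJ)/def2-SVP raises the barrier, counted from the separated molecules, by 7.4 kcal/mol; both barriers are in electronic energy in the gas phase. The second is PBE0-D3(BJ)/def2-SVP. Set against B3LYP-D3(BJ)/def2-SVP, PBE0-D3(BJ)/def2-SVP//B3LYP-D3(BJ)/def2-SVP moves the barrier, counted from the separated molecules, by 0.4 kcal/mol: the two values count as about the same; both barriers are in electronic energy in the gas phase.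

Now the barriers, starting from the level of the geometry. The step has an 11.8 kcal/mol barrier above the separated molecules, in electronic energy at B3LYP-D3(BJ)/def2-SVP in the gas phase. The first single point carries a 19.2 kcal/mol barrier above the separated molecules, in electronic energy at B3LYP/def2-SVP//B3LYP-D3(BJ)/def2-SVP in the gas phase. The second carries an 11.4 kcal/mol barrier above the separated molecules, in electronic energy at PBE0-D3(BJ)/def2-SVP//B3LYP-D3(BJ)/def2-SVP in the gas phase.

What separates the two ends of the step, the starting molecules on one side and the ring product on the other? The step comes out with a reaction energy of -55.9 kcal/mol between the separate, relaxed molecules of the two sides, in electronic energy at B3LYP-D3(BJ)/def2-SVP in the gas phase. The first single point carries a reaction energy of -49.1 kcal/mol between the separate, relaxed molecules of the two sides, in electronic energy at B3LYP/def2-SVP//B3LYP-D3(BJ)/def2-SVP in the gas phase. The second carries a reaction energy of -64.3 kcal/mol between the separate, relaxed molecules of the two sides, in electronic energy at PBE0-D3(BJ)/def2-SVP//B3LYP-D3(BJ)/def2-SVP in the gas phase.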